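How does this sulfenic acid add across this alkyne, and how high is the barrier of the step?

Here is the step as drawn: `Brc1ccc([C:8]#[CH:9])cc1.C[S:5][OH:7]>>C[S@@:5]([C:8](c1ccc(Br)cc1)=[CH2:9])=[O:7]`.

As drawn, from left to right, this step is a syn addition of a sulfenic acid to an alkyne over five centres, giving the vinyl sulfoxide.

Begin with the alkyne. It is a terminal one: C9 is the end carbon and bears one hydrogen, while C8, the other carbon of the triple bond, bears a benzene ring. That ring carries a bromine atom para to C8. Now the sulfenic acid. Its sulfur atom S5 has two single bonds as drawn, one to a methyl group and one to O7, and O7 bears the hydrogen H7.

The two molecules are joined at the two alkyne carbons. The O7-H7 bond breaks, and H7 goes to the end carbon, where the C9-H7 bond forms. In the same step, S5 attaches to the carbon that bears the ring, where the C8-S5 bond forms. The triple bond C9-C8 drops to a double bond.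

What is new in the product is a vinyl group whose inner carbon C8 bears both the ring and S5, and whose end carbon C9 bears two hydrogens, the former H7 among them. S5 now bears the methyl group, C8 and O7, and its bond to oxygen is drawn double.

In this class two molecules meet at the saddle point; level, geometries and harmonic frequencies: B3LYP-D3(BJ)/def2-SVP; ideal gases, 298.15 K, 1 atm each; barriers count from the separated molecules.

From electronic to Gibbs free energy a barrier adds three changes: zero-point energy, thermal enthalpy, and entropy times minus the temperature.

A barrier of 16.0 kcal/mol in free energy stands beside this step's electronic barrier of 6.3 kcal/mol: the correction is +9.7 kcal/mol.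

At the saddle point the two partners travel and tumble as one body; the free motion that is lost shows in the entropy term, +12.0 kcal/mol by itself.

A median correction of +10.7 kcal/mol comes from 338 counted steps of the class; the range +9.4 kcal/mol to +12.2 kcal/mol covers four of five; the step told here lies inside that range.

To estimate a further step of this class, add 10.7 kcal/mol to its electronic barrier and expect to be within 1.5 kcal/mol, as for at least four in five counted steps.

This step's own sum, 17.0 kcal/mol, misses the computed 16.0 kcal/mol by 1.0 kcal/mol: inside the margin.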